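The bonds to look for in `C1CC1C1CC[C:1](=[O+:8][O-:9])[CH2:7]C1>>C1CC1[C@@H]1CC[C:1]([O:8][OH:9])=[CH:7]C1` are H7-O9, which has to form, and H7-C7, which has to break. As drawn, from left to right, this step is a 1,4-shift of a hydrogen from the syn alkyl group of a carbonyl oxide to its end oxygen. What is the reactant? You have a six-membered carbon ring whose C1 carries the carbonyl oxide: C1 is double-bonded to O8, and O8 is singly bonded to O9. O8 bears the formal positive charge and O9 the formal negative charge. Where does the migrating hydrogen start? C7 is the ring methylene next to C1, and it bears H7 and one further hydrogen. A cyclopropyl group stands on the ring carbon opposite C1. What becomes of the bonds at C1? C7-C1 rises to a double bond, and C1-O8 drops to a single bond. And what is new in the product? C1 now bears a hydroperoxide group, with O9 holding the former H7, no formal charges remain, and C7 is an alkene carbon with one hydrogen. On geometries from B3LYP-D3(BJ)/def2-SVP throughout: electronic energies in the gas phase, with barriers from the reactant at its lowest located minimum. This step's barrier reads 15.2 kcal/mol at B3LYP-D3(BJ)/def2-SVP and 14.9 kcal/mol at ωB97M-V/def2-TZVP, a move by -0.3 kcal/mol. The moves of 63 steps computed alike in its class have the median 0.0 kcal/mol; eight of ten of those steps lie between -0.9 kcal/mol and +0.8 kcal/mol: this step lies inside that span. The class's median move is small, 0.0 kcal/mol, so it is the allowance that counts; on a next step computed alike the B3LYP-D3(BJ)/def2-SVP barrier and the class's median together estimate the barrier that ωB97M-V/def2-TZVP would give, allowance 0.9 kcal/mol: eight of ten or more of the steps counted came within the allowance. This step's own barriers, 15.2 kcal/mol at B3LYP-D3(BJ)/def2-SVP and 14.9 kcal/mol at ωB97M-V/def2-TZVP, differ by 0.3 kcal/mol; counting the median in, the sum is 15.2 kcal/mol, the distance 0.3 kcal/mol: within the allowance. None of the 63 steps counted is this step.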